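Question: what do the four paths open to `ClC1=CCC=C1` and `COc1ccccc1C=O` look like at their transition states, and what barriers do they have?

All four paths start from the same two molecules, written with labels as `Cl[C:4]1=[CH:1]C[CH:6]=[CH:5]1` and `COc1ccccc1[CH:7]=[O:9]`. The five-membered ring carries chlorine on C4. Its diene runs C1, C4, C5, C6, and a methylene group links the two ends, C1 and C6. C7 and O9 are the carbon and the oxygen of the aldehyde group, which sits on a benzene ring with a methoxy group on the neighbouring ring carbon.

The fork lies in which end of the diene meets which end of the aldehyde group. On the para paths, C6-C7 and C1-O9 form, as in `Cl[C:4]1=[CH:1]C[CH:6]=[CH:5]1.COc1ccccc1[CH:7]=[O:9]>>COc1ccccc1[C@@H:7]1[C@H:6]2C[C@H:1]([C:4](Cl)=[CH:5]2)[O:9]1`. On the meta paths, C1-C7 and C6-O9 form, as in `Cl[C:4]1=[CH:1]C[CH:6]=[CH:5]1.COc1ccccc1[CH:7]=[O:9]>>COc1ccccc1[C@H:7]1[C@@H:1]2C[C@@H:6]([CH:5]=[C:4]2Cl)[O:9]1`. Each pairing of atoms goes by two names, endo and exo, and these name different stereoisomers of one bicyclic skeleton. The endo para path leads to `COc1ccccc1[C@H:7]1[O:9][C@@H:1]2C[C@H:6]1[CH:5]=[C:4]2Cl` and the exo para path to `COc1ccccc1[C@@H:7]1[O:9][C@@H:1]2C[C@H:6]1[CH:5]=[C:4]2Cl`. The endo meta path leads to `COc1ccccc1[C@@H:7]1[O:9][C@@H:6]2[CH:5]=[C:4](Cl)[C@H:1]1C2` and the exo meta path to `COc1ccccc1[C@@H:7]1[O:9][C@H:6]2[CH:5]=[C:4](Cl)[C@@H:1]1C2`. On every path C1-C4 and C5-C6 each drops to a single bond, C4-C5 rises to a double bond, and C7-O9 drops to a single bond. The reacting atoms form a ring of six atoms at each transition state.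

Three questions are open. How far have the new bonds come at each transition state? What barrier does each path have? What separates the endo and exo members of a pairing?

Progress along a path is read from bond orders here, and the bond orders are of Wiberg's kind, in the IAO basis, at B3LYP-D3(BJ)/def2-SVP. Take the endo para path first: C6-C7 has covered 51% of the way to its product bond order at the transition state of the endo para path, and C1-O9 has covered 47% of the way to its product bond order. In the calculation, C6-C7 and C1-O9 are about equally far along at the transition state of the endo para path, and the optimised structure has a synchronicity of 0.96 at the transition state of the endo para path. Across both bonds, on average the two forming bonds stand at 49% of their change in bond order at the transition state of the endo para path.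

The endo meta path makes the other pair of bonds: C1-C7 has covered 53% of the way to its product bond order at the transition state of the endo meta path, and C6-O9 has covered 42% of the way to its product bond order. Its saddle point has a synchronicity of 0.89 at the transition state of the endo meta path, and on average the two forming bonds stand at 48% of their change in bond order at the transition state of the endo meta path.

The exo meta path makes that same pair: C1-C7 has covered 54% of the way to its product bond order at the transition state of the exo meta path, and C6-O9 has covered 40% of the way to its product bond order. The computed structure has a synchronicity of 0.84 at the transition state of the exo meta path, and on average the two forming bonds stand at 47% of their change in bond order at the transition state of the exo meta path.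

The exo para path returns to the first pair: C6-C7 has covered 52% of the way to its product bond order at the transition state of the exo para path, and C1-O9 has covered 45% of the way to its product bond order. Here the structure has a synchronicity of 0.93 at the transition state of the exo para path, and on average the two forming bonds stand at 48% of their change in bond order at the transition state of the exo para path.

Where do these saddle points stand on their paths? In the calculation, the transition state is central in all four paths.

Now the energies: unless something else is named, an energy here is an electronic energy at ωB97M-V/def2-TZVP on geometries from B3LYP-D3(BJ)/def2-SVP in the gas phase and a barrier is counted from the separated molecules. For the four paths the calculation finds, in rising order of the barrier in electronic energy above the separated molecules at ωB97M-V/def2-TZVP//B3LYP-D3(BJ)/def2-SVP in the gas phase: the endo meta path, 17.2 kcal/mol; the exo meta path, 18.8 kcal/mol; the endo para path, 20.2 kcal/mol; the exo para path, 21.6 kcal/mol. The series spans a range of 4.4 kcal/mol between the lowest and the highest value of the barrier in electronic energy above the separated molecules at ωB97M-V/def2-TZVP//B3LYP-D3(BJ)/def2-SVP in the gas phase in the series.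

Within the meta pairing, the endo meta path is favoured over the exo meta path, of the paths computed, and the barrier in electronic energy above the separated molecules at ωB97M-V/def2-TZVP//B3LYP-D3(BJ)/def2-SVP in the gas phase of the exo meta path lies 1.6 kcal/mol above that of the endo meta path. Across the fork, for the two endo members, the barrier in electronic energy above the separated molecules at ωB97M-V/def2-TZVP//B3LYP-D3(BJ)/def2-SVP in the gas phase of the endo meta path lies 3.0 kcal/mol below that of the endo para path. Set beside the exo member of the para pairing, the barrier in electronic energy above the separated molecules at ωB97M-V/def2-TZVP//B3LYP-D3(BJ)/def2-SVP in the gas phase of the endo meta path lies 4.4 kcal/mol below that of the exo para path.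

What do the products come to? The calculation has a reaction energy of -11.3 kcal/mol in electronic energy between the separate, relaxed molecules of the two sides at ωB97M-V/def2-TZVP//B3LYP-D3(BJ)/def2-SVP in the gas phase on the endo para path. Next comes a reaction energy of -12.0 kcal/mol in electronic energy between the separate, relaxed molecules of the two sides at ωB97M-V/def2-TZVP//B3LYP-D3(BJ)/def2-SVP in the gas phase on the endo meta path. Then stands a reaction energy of -11.5 kcal/mol in electronic energy between the separate, relaxed molecules of the two sides at ωB97M-V/def2-TZVP//B3LYP-D3(BJ)/def2-SVP in the gas phase on the exo meta path. The fourth entry is a reaction energy of -10.7 kcal/mol in electronic energy between the separate, relaxed molecules of the two sides at ωB97M-V/def2-TZVP//B3LYP-D3(BJ)/def2-SVP in the gas phase on the exo para path.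

One more set of barriers belongs to the answer. It begins with a barrier on the endo para path of 17.0 kcal/mol in electronic energy above the separated molecules at B3LYP-D3(BJ)/def2-SVP in the gas phase. Beside it stands a barrier on the endo meta path of 13.9 kcal/mol in electronic energy above the separated molecules at B3LYP-D3(BJ)/def2-SVP in the gas phase. Then comes a barrier on the exo meta path of 15.9 kcal/mol in electronic energy above the separated molecules at B3LYP-D3(BJ)/def2-SVP in the gas phase. The set ends with a barrier on the exo para path of 18.9 kcal/mol in electronic energy above the separated molecules at B3LYP-D3(BJ)/def2-SVP in the gas phase.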